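In the step `[C@H]1(CC[C@@]2(/[CH:6]=[N:3]/c3ccc(cc3)F)O[C@H]2C1)C(C)=C.C1C[N:11]([C:10]2=[CH:1]CCCC2)[C@H]([C:4](=O)[OH:8])C1>>[C@@]12(CC[C@@H](C(=C)C)C[C@@H]2O1)[C@@H:6]([NH:3]c1ccc(F)cc1)[C@H:1]1/[C:10](=[N+:11]2\CCC[C@H]2[C:4](=O)[O-:8])CCCC1`, the bonds C6-C1 and N3-H8 form and H8-O8 breaks. The step is an addition of a proline enamine to an imine. Each forming bond joins an atom of the substrate to an atom of the cyclohexanone proline enamine. In the substrate, C6 is double-bonded to N3, and N3 bears the fluorophenyl ring. C6 carries one hydrogen and stands on the epoxide ring. That three-membered ring is fused to a six-membered carbocycle with an isopropenyl group. In the cyclohexanone proline enamine, C1 is double-bonded to C10, and C10 is bonded to N11 of the proline ring. C1 carries one hydrogen. The carboxylic acid group on the proline ring holds H8 on O8, and C4 is its carbonyl carbon. Between the two sides as drawn, C10-C1 falls to a single bond, N11-C10 turns into a double bond and C6-N3 drops to a single bond. In the product, N11 carries a positive formal charge and O8 a negative one, and C6 and C1 are both stereocentres.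

How long are the three bonds at the saddle point, and is H8 nearer to O8 or to N3? The reactant holds H8 on O8, with H8-O8 measuring 0.98 Å at the path's reactant end. The product has C6-C1 of length 1.59 Å at the product end and N3-H8 measuring 1.02 Å at the path's end. The optimised structure between these two pictures has C6-C1 at 2.34 Å and N3-H8 at 1.07 Å and H8-O8 at 1.54 Å in the transition structure.

What do the electrons say of the same structure? Bond orders are Wiberg's, computed with GFN2-xTB. For the three bonds that form or break, the computation returns C6-C1 with a bond order of 0.27 in the transition structure, N3-H8 with a bond order of 0.74 and H8-O8 with a bond order of 0.14. The enamine part shows C10-C1 with a bond order of 1.46 and N11-C10 with a bond order of 1.29. The imine part shows C6-N3 with a bond order of 1.42, and the carboxyl group shows O8-C4 with a bond order of 1.39.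

How high does the barrier lie, and what separates the two sides in energy? Energies are gas-phase electronic energy, counted from the complex of both partners, if nothing else is said. The geometries and energies rest on OrbMol v2 (a neural network potential). This step has a barrier that comes to 16.4 kcal/mol. The two sides differ by a reaction energy that comes to -0.4 kcal/mol between the two end minima. The path was followed from a single initial conformer. The potential imitates ωB97M-V with def2-TZVPD. To match DFT on similar steps, the energy of the saddle point was lowered by three tenths of a kcal/mol.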